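Student: How high is the barrier when the formyl hydrogen of the amide is handed to the imine, and what does the transition state look like?

Tutor: Let me begin with what a forecaster thought who saw only the drawn structures. The forecaster pictured the amide as a reagent with two working ends that would give up its hydrogen at one end and would bind through its oxygen at the other. The forecaster reasoned that the product carbon would be left with only two neighbours. It reasoned that making such a centre out of an ordinary amide should cost a great deal of energy. The forecaster inferred that the transition state should therefore lie late on the path. To the forecaster, the hydrogen should by then sit closer to nitrogen than to carbon. The forecaster argued that the formyl hydrogen would be a poor one to remove and that the imine nitrogen would be a weak taker of it. The forecaster concluded that the barrier should be high, above what ring-shaped group transfers would commonly need. For the geometry, the forecaster expected a considerably stretched breaking bond and a short forming bond to nitrogen.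

Now to the molecules themselves. To fix the names, partner A is `N[CH:2]=[O:8]`, which bears H2, C2 and O8, and partner B is `[CH2:5]=[NH:7]`, which bears C5 and N7. The whole step is `[NH:7]=[CH2:5].N[CH:2]=[O:8]>>[NH2+]=[C-:2][O:8][CH2:5][NH2:7]`. Reading it off the drawing, H2-N7 forms, O8-C5 forms, and C2-H2 breaks. At the transition state the reacting atoms lie in a ring of five atoms: H2, C2, O8, C5 and N7.

Take the geometry of the saddle point next, beginning with the hydrogen and its new partner. The optimised structure has an H2-N7 distance of 1.16 Å at the transition state, and the forecast of 1.22 Å for H2-N7 is 0.06 Å longer than the calculated value and counts as a hit. The other side of the same hydrogen is its bond to carbon. At the outset the calculation finds a C2-H2 distance of 1.12 Å at the reactant end of the path. At the saddle point it has become a C2-H2 distance of 1.61 Å at the transition state. On that bond, the forecast of 1.45 Å for C2-H2 is 0.16 Å shorter than the calculated value. The remaining contact of the ring, between oxygen and the methylene carbon, shows an O8-C5 distance of 1.92 Å. The motion across the saddle point has a single imaginary frequency of 598i cm-1, and of the stretching of the three forming and breaking bonds in the imaginary mode, C2-H2 makes up 67%.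

Lengths alone do not tell you how much of each bond is there, and for that we turn to bond orders. A word on definitions: the charges are IAO charges and the bond orders are of Wiberg's kind, in the IAO basis, at B3LYP-D3(BJ)/def2-SVP. For the hydrogen transfer, H2-N7 has made 64% of its change in bond order at the transition state, and C2-H2 has made 64% of its change in bond order. For the ring-closing contact, O8-C5 has made 51% of its change in bond order. Over the set, on average the three forming and breaking bonds stand at 60% of their change in bond order. That brings us to the place of the saddle point on the path: the blind forecast that the transition state would be late does not hold: this is a central transition state.

What remains is your question about the height. The convention comes before any energy: the level is ωB97M-V/def2-TZVP//B3LYP-D3(BJ)/def2-SVP in the gas phase and the energies are given in electronic energy, unless something else is named; a barrier is counted from the complex of the two partners. You may also ask where the cost sits when the two molecules are bent into their shapes at the saddle point. In the computed split, the 61.4 kcal/mol of electronic energy to distort partner A, the 7.6 kcal/mol of electronic energy to distort partner B and the electronic interaction energy of -38.6 kcal/mol between them add up to the barrier of 30.4 kcal/mol in electronic energy above the separated molecules at B3LYP-D3(BJ)/def2-SVP in the gas phase. The end point of the path lies at an 18.2 kcal/mol reaction energy in electronic energy between the minima at the two ends of the path at ωB97M-V/def2-TZVP//B3LYP-D3(BJ)/def2-SVP in the gas phase. A second functional on the same geometries yields a 39.9 kcal/mol barrier in electronic energy above the complex of the two partners at M06-2X/def2-TZVP//B3LYP-D3(BJ)/def2-SVP in the gas phase. The reference value for the climb is a 39.6 kcal/mol barrier in electronic energy above the complex of the two partners at ωB97M-V/def2-TZVP//B3LYP-D3(BJ)/def2-SVP in the gas phase. The blind forecast of 50.0 kcal/mol for the barrier in electronic energy above the complex of the two partners at ωB97M-V/def2-TZVP//B3LYP-D3(BJ)/def2-SVP in the gas phase lies 10.4 kcal/mol over the calculated value.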